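`CC(C)(C)[S@:2](=[O:8])[S:6][CH2:1]c1cc(F)cc(F)c1>>CC(C)(C)[S:2][OH:8].Fc1cc(F)cc([CH:1]=[S:6])c1`

`CC(C)(C)[S@@:2](=[O:8])[S:6][CH2:1]C1CC1>>CC(C)(C)[S:2][OH:8].C1CC1[CH:1]=[S:6]`

As drawn, from left to right, either reaction is a syn elimination of a thiosulfinate over five centres, giving a thiocarbonyl compound and a sulfenic acid.

The change between the two structures lies in the group on C1: a phenyl ring carrying two fluorine atoms in the 3,5-difluorophenyl member, and a three-membered carbon ring in the cyclopropyl member. Each group is attached to C1 through one ring carbon. In each reactant, a tert-butyl group stands on S2, which also bears O8 through a double bond. S2 is joined to S6, S6 to C1, and C1 is a methylene carbon, with H1 as one of its two hydrogens.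

In both members, H1 passes from C1 to O8. The H1-O8 bond forms, the H1-C1 bond breaks, and the S6-S2 bond breaks in the same step. The C1-S6 bond rises to a double bond, and the S2-O8 bond drops to a single bond. C1, H1, O8, S2 and S6 make up the ring of five atoms at the transition state.

The varied group therefore sits directly on a reacting atom, C1, while its own ring bonds are drawn unchanged. In the 3,5-difluorophenyl member, the fluorine atoms stand further off on the ring. The products are a sulfenic acid, in which S2 carries the tert-butyl group and O8, and O8 carries the former H1, and a thiocarbonyl compound, in which C1 bears the varied group, one hydrogen and S6.

The geometries come from the gas phase for both media; every barrier below is an electronic energy at B3LYP-D3(BJ)/def2-SVP; both members' barriers are counted from the reactant at its lowest located minimum; a gap is called only where it is larger than 1.0 kcal/mol.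

In the gas phase the barrier is 14.5 kcal/mol for the 3,5-difluorophenyl member and 18.6 kcal/mol for the cyclopropyl member, a gap of 4.1 kcal/mol with the 3,5-difluorophenyl member as the lower.

In a conductor-like polarizable continuum model of toluene the calculation gives 14.9 kcal/mol for the 3,5-difluorophenyl member and 18.9 kcal/mol for the cyclopropyl member; between the two lies a gap of 4.0 kcal/mol, the 3,5-difluorophenyl member being the lower.

The barriers move by +0.4 kcal/mol for the 3,5-difluorophenyl member and by +0.3 kcal/mol for the cyclopropyl member between the gas phase and the conductor-like model of toluene; the gap between the two, counted as the cyclopropyl member's barrier less the 3,5-difluorophenyl member's, changes from +4.1 kcal/mol to +4.0 kcal/mol, by 0.1 kcal/mol.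

Across 79 counted pairs of 61 reactions in this class, the median size of a barrier's move is 0.5 kcal/mol, that of a gap's move 0.2 kcal/mol; 0.4 kcal/mol or less is the move of eight gaps in ten; among the 40 pairs with a called gap in the gas phase the order is the same in the conductor-like model of toluene for 36, the other way round for none and too close to call for 4; the count takes in this pair too.

When a further pair of the class is taken up, carry the gap over from the gas phase to the conductor-like model of toluene unchanged and allow 0.4 kcal/mol, which covers eight cases of ten; a barrier by itself moves by 0.5 kcal/mol in the median, at least twice as far as a gap (0.2 kcal/mol); what is counted is what the change of medium does to a pair's gap, not the error of the continuum model.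

For this pair the gap's move is 0.1 kcal/mol: within the 0.4 kcal/mol that covers eight cases of ten; the order of the two holds, with the 3,5-difluorophenyl member the lower in the gas phase as in the conductor-like model of toluene.

How often such an estimate holds was counted on some computed cases of the class; for further cases it may hold less often.

The def2-SVP basis is too small for the bonds of oxidised sulfur. Outside that comparison, on the same geometries, the more reliable ωB97M-V/def2-TZVP gives gas-phase barriers of 23.9 kcal/mol for the 3,5-difluorophenyl member and 28.4 kcal/mol for the cyclopropyl member.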